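`COC(=O)[c:6]1[n:10][n:9][cH:8][n:7][n:2]1.C[C:5]#[C:3]C(F)(F)F`

Let me see what sits where. The ring on the left has six atoms, four of them nitrogen. C6 carries the ester group and has N2 and N10 as neighbours. C8 carries a hydrogen and has N7 and N9 as neighbours. In the alkyne, C5 carries the methyl group and C3 carries the trifluoromethyl group. I write the step out: `COC(=O)[c:6]1[n:10][n:9][cH:8][n:7][n:2]1.C[C:5]#[C:3]C(F)(F)F>>COC(=O)[C@:6]12[N:10]=[N:9][C@H:8]([N:7]=[N:2]1)[C:5](C)=[C:3]2C(F)(F)F`. As drawn, from left to right, this step is a Diels-Alder reaction of an azine with an alkyne.

I read the drawing next. C6-C3 forms. C8-C5 forms. C3-C5 is drawn triple on the left and double on the right. On the right, C6 and C8 are joined by three bridges of two atoms each: N2-N7, N10-N9 and C3-C5.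

Now the blind view, from the structures alone. The forecaster reasoned that the ester group would pull electron density from the ring and that the ring would be a good acceptor. It thought the alkyne would be a weak donor with its trifluoromethyl group, so the orbital match would be only moderate. It expected a barrier to match. The forecaster argued that C5 would be the better nucleophilic end (probably a mistake, as the methyl and trifluoromethyl groups should make C3 the more nucleophilic one) and that C8 would be the more open ring carbon. It expected C8-C5 to form before C6-C3. The forecaster judged that the step would be strongly exothermic, and it expected an early transition state. It expected one stage with a single transition state and no intermediate.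

I fix my terms before I walk the path. What follows is electronic energy at B3LYP-D3(BJ)/def2-SVP in the gas phase, with each barrier counted from the complex of the two partners, wherever nothing else is named. The charges are IAO charges and the bond orders are of Wiberg's kind, in the IAO basis.

I take C6-C3 and C8-C5 now, and I keep my eye on those two. 4% into the stretch of the path in which the bonds change, the electronic energy at B3LYP-D3(BJ)/def2-SVP in the gas phase stands at 15.9 kcal/mol above the complex of the two partners; C6-C3 is 2.64 Å long (bond order 0.06), C8-C5 is 2.63 Å long (0.06).

Where does the transition state lie? The transition state lies at 42% of the stretch of the path in which the bonds change.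

How high is it? The calculation gives a barrier that comes to 24.9 kcal/mol in electronic energy above the complex of the two partners at ωB97M-V/def2-TZVP//B3LYP-D3(BJ)/def2-SVP in the gas phase. Beside it stands a barrier that comes to 23.7 kcal/mol in electronic energy above the complex of the two partners at B3LYP-D3(BJ)/def2-SVP in the gas phase. The blind forecast of 18.0 kcal/mol for the barrier in electronic energy above the complex of the two partners at B3LYP-D3(BJ)/def2-SVP in the gas phase turned out 5.7 kcal/mol too low.

On position, the blind forecast that the transition state would be early holds: judged by how far the bond changes have come at the transition state, 29% on average (under 40% early, over 60% late), the transition state is early; the per cent of the stretch says where it lies on the way, which is another measure.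

And the shape of the path: the blind forecast that the path would run in one stage holds: the path runs in one stage.

Do C6-C3 and C8-C5 change together or one after the other? At the transition state, C8-C5 and C6-C3 are about equally far along. The blind forecast that C8-C5 would change before C6-C3 along the path stays open: the calculation does not settle it.

I go on along the path and check C6-C3 and C8-C5 once more. 51% into the stretch of the path in which the bonds change, the electronic energy at B3LYP-D3(BJ)/def2-SVP in the gas phase stands at 22.4 kcal/mol above the complex of the two partners; C6-C3 is 2.16 Å long (bond order 0.40), C8-C5 is 2.08 Å long (0.43).

At 51% of that stretch the path is not yet at its end: the energy there lies 54.2 kcal/mol above the minimum at the product end of the path. The calculation finds a reaction energy that comes to -31.8 kcal/mol in electronic energy between the minima at the two ends of the path at B3LYP-D3(BJ)/def2-SVP in the gas phase.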